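`O=[C:1]1[CH2:3][CH:8]=[CH:5][C@H:9](C2CCCC2)[O:6]1>>O=[C:1]=[O:6].C1CCC(/[CH:9]=[CH:5]\[CH:8]=[CH2:3])C1`

`O=[C:1]1[CH2:3][CH:8]=[CH:5][C@@H:9](c2ccc(F)cc2)[O:6]1>>O=[C:1]=[O:6].Fc1ccc(/[CH:9]=[CH:5]\[CH:8]=[CH2:3])cc1`

The two reactions drawn here belong to one class: read from left to right, each is a retro-hetero-Diels-Alder loss of carbon dioxide from a 3,6-dihydro-2-pyranone to a diene.

The cyclopentyl member and the 4-fluorophenyl member share one ring and one set of bond changes. Each reactant is a six-membered cyclic ester. Going round the ring from the carbonyl carbon C1, the atoms are the methylene carbon C3, the alkene carbons C8 and C5, the substituted carbon C9 and the ring oxygen O6, which is bonded to C1. In both members two ring bonds break, C3-C1 and C9-O6, and no new bond forms between atoms that were unconnected. Along the carbon chain, C3-C8 rises to a double bond, C8-C5 drops to a single bond and C5-C9 rises to a double bond. O6-C1 also rises to a double bond. The one group that differs stands directly on C9, an atom that loses a bond in the reaction. The cyclopentyl group is a saturated five-membered carbocycle; the 4-fluorophenyl group is a benzene ring with fluorine opposite its point of attachment. Each reaction gives two products. One is carbon dioxide, built from C1, O6 and the carbonyl oxygen. The other is a diene with the chain C3, C8, C5, C9, in which C3 is a terminal methylene and C9 bears the varied group.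

The energies at both levels rest on the geometries optimised at B3LYP-D3(BJ)/def2-SVP; both members' barriers are counted from the reactant at its lowest located minimum; no lower barrier is named where the two lie within 1.0 kcal/mol; the numbers compared are electronic energies in the gas phase. For the cyclopentyl member the barrier at B3LYP-D3(BJ)/def2-SVP is 43.4 kcal/mol, for the 4-fluorophenyl member it is 36.8 kcal/mol; the 4-fluorophenyl member's is the lower by 6.6 kcal/mol. At ωB97M-V/def2-TZVP the barrier is 49.7 kcal/mol for the cyclopentyl member and 44.8 kcal/mol for the 4-fluorophenyl member: the two lie 4.9 kcal/mol apart, and the 4-fluorophenyl member has the lower barrier. Between B3LYP-D3(BJ)/def2-SVP and ωB97M-V/def2-TZVP the two barriers move by +6.3 kcal/mol (the cyclopentyl member) and +8.0 kcal/mol (the 4-fluorophenyl member); with its sign, as the 4-fluorophenyl member's barrier less the cyclopentyl member's, the gap reads -6.6 kcal/mol and then -4.9 kcal/mol: a move of 1.7 kcal/mol. With 387 pairs of 306 reactions of this class counted, a gap moves by 0.6 kcal/mol in the median where a barrier moves by 5.7 kcal/mol (sizes alone), and by 1.3 kcal/mol or less in eight pairs of ten; 267 of the pairs have a gap that is called at B3LYP-D3(BJ)/def2-SVP: at ωB97M-V/def2-TZVP the order is kept in 226 of these, turned round in none and too close to call in 41; the count takes in this pair too. For a further pair of this class, carry the gap over from B3LYP-D3(BJ)/def2-SVP to ωB97M-V/def2-TZVP unchanged and allow 1.3 kcal/mol, which covers eight cases of ten; against a gap's 0.6 kcal/mol, a barrier's own median move is 5.7 kcal/mol: twice as much or more; how true either level is lies outside these numbers. This pair's gap moves by 1.7 kcal/mol, beyond the allowance of 1.3 kcal/mol; the order of the two holds, with the 4-fluorophenyl member the lower at B3LYP-D3(BJ)/def2-SVP as at ωB97M-V/def2-TZVP.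

How often such an estimate holds was counted on some computed cases of the class; for further cases it may hold less often.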